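What sits on the reacting atoms in `c1ccccc1-c1ccc(cc1)C(=O)[C:9](=[CH2:7])Cn1nccc1.C[CH:3]C>>[CH2:7]([CH:3](C)C)[C:9](C(=O)c1ccc(-c2ccccc2)cc1)Cn1cccn1`? C7 is a methylene carbon that bears only hydrogens. C9, its partner in the double bond, carries a carbonyl group joined to a biphenyl unit, and also a methylene group linked to a pyrazole nitrogen. C3 is the central carbon of the isopropyl radical, flanked by two methyl groups. C7-C3 forms and C7-C9 turns into a single bond, which leaves the radical on C9.

What happens here is an attack of a carbon radical on the unsubstituted end of an alkene that bears a carbonyl group.

What could be foreseen from the drawing alone? The forecaster reasoned that the isopropyl radical would be nucleophilic because of its two methyl groups. It expected a good polar match with the electron-poor alkene. Attack at C7 should be easy, with the new radical at C9 stabilized by delocalization into the ketone. The forecaster expected a strongly exothermic step, so the transition state should be early, with a long forming bond. It reasoned that soft modes would partly stiffen at the saddle point, and that this would add a little to the free energy barrier.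

How far apart are the two carbons at the transition state? The optimised structure has C7-C3 at 2.43 Å at the saddle point. The forecast of 2.32 Å for C7-C3 is 0.11 Å shorter than the calculated value. The double bond needs checking too, with C7-C9 measuring 1.32 Å at the start of the path, C7-C9 measuring 1.35 Å at the saddle and C7-C9 measuring 1.49 Å at the path's end.

How high is the barrier? For this question, counting starts at the complex of the two partners, in gas-phase free energy (Grimme's treatment of low modes, 298 K, 1 atm). A neural network potential named OrbMol v2 yielded the coordinates and energies. The computation finds a barrier of 5.5 kcal/mol. As for that height, the blind forecast of 7.5 kcal/mol for the barrier lies 2.0 kcal/mol over the calculated value. And where does the step finish? The answer is a -24.8 kcal/mol reaction energy from one end of the path to the other. One conformer and arrangement of the partners was followed, and a lower one is not ruled out. The potential approximates ωB97M-V in def2-TZVPD.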